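The bonds to make and break stand in the drawn step `[C@H](C)([CH:10]=[O:6])[C@@H](CC)C.C1[CH:11]=[C:8](CCC1)[N:4]1CCC[C@H]1[C:2]([OH:9])=O>>C1C/[C:8]([C@@H:11]([C@@H:10]([OH:6])[C@@H]([C@H](C)CC)C)CC1)=[N+:4]1/[C@H]([C:2]([O-:9])=O)CCC1`: C10-C11 and O6-H9 form, and H9-O9 breaks. What happens here is an addition of a proline enamine to an aldehyde. Reading the drawing further, C8-C11 turns into a single bond, N4-C8 turns into a double bond and C10-O6 becomes a single bond. In the reactants, H9 is bonded to O9 in the acid group on the five-membered ring, and neither molecule carries a formal charge. In the product, the former H9 is bonded to O6, N4 carries a positive charge and O9 a negative one.

As a synthetic chemist I want one figure for this step, so I have to ask some plain questions. How large is the barrier? In which kind of energy is it given? From where is it counted?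

Before any figure, barriers count from the separate molecules, in gas-phase electronic energy, where nothing else is named. The neural network potential OrbMol v2 provided both energies and geometries.

On that reading, this step has a barrier that comes to 11.7 kcal/mol in electronic energy above the isolated molecules. One starting conformer stands behind the barrier.

Now for the kind of energy. The free energy used here treats low modes after Grimme: each vibration gets an entropy between that of a harmonic oscillator and that of a free rotor, the softer the vibration the closer to the rotor, while zero-point energy and enthalpy stay harmonic. The same saddle point carries a barrier that comes to 26.0 kcal/mol in free energy (low modes treated after Grimme, 1 atm and 298 K) above the separated molecules. Comparing the two figures, the barrier from the isolated molecules goes up by 14.3 kcal/mol once free energy replaces electronic energy.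

This step has two partners, the substrate and the cyclohexanone proline enamine, and that opens the matter of the zero. From the two partners' complex the electronic barrier is 9.5 kcal/mol higher than from the separated molecules. On that count, the step has a barrier that comes to 21.2 kcal/mol in electronic energy above the complex of both partners. Its free-energy counterpart is a barrier that comes to 22.0 kcal/mol in free energy above the partners' complex.

Where does the step lead? This step shows a -0.1 kcal/mol reaction energy in electronic energy between the path's two minima (counted from the reactants' complex, not from the separated molecules). The potential was fitted to ωB97M-V in def2-TZVPD. A fit to DFT on related steps lowered the energy of the saddle point by three tenths of a kcal/mol.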